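A: Look at the drawing first: `F/[C:7]([CH:5]=[CH2:9])=[CH:6]/[CH3:8]>>F/[C:7](=[CH:5]/[CH3:9])[CH:6]=[CH2:8]`. On the left, C8 is a methyl carbon on C6 and carries H8. C9 is the methylene end of the vinyl group on C7, and C7 also bears the fluorine.

B: What has to change?

A: H8-C8 breaks and H8-C9 forms. C6-C7 and C5-C9 drop to single bonds, while C8-C6 and C7-C5 rise to double bonds. As drawn, from left to right, this step is a [1,5]-sigmatropic hydrogen shift. The molecules on the two sides of this step are the same, though atoms have changed places: the step is degenerate.

B: Before any energy, what would one expect from the structures?

A: The forecaster reasoned that the hydrogen would cross a chain of five carbons in one concerted move. It reasoned that the chain would have to fold, and that the cost of leaving the extended lowest conformer would enter the barrier. The forecaster expected the fluorine on C7 to raise the barrier at most slightly. It argued that hydrogen shifts over an unactivated diene should be intrinsically demanding. The forecaster thought the two ends would be the same molecule, so it expected them to lie level in energy.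

B: Then the numbers. How high is the saddle point?

A: One convention first: energies are given in electronic energy at ωB97M-V/def2-TZVP//B3LYP-D3(BJ)/def2-SVP in the gas phase and a barrier is counted from the reactant at its lowest located minimum, unless something else is named. The calculation gives a barrier that comes to 40.2 kcal/mol in electronic energy above the reactant at its lowest located minimum at ωB97M-V/def2-TZVP//B3LYP-D3(BJ)/def2-SVP in the gas phase. For the height of the climb, the blind forecast of 38.0 kcal/mol for the barrier in electronic energy above the reactant at its lowest located minimum at ωB97M-V/def2-TZVP//B3LYP-D3(BJ)/def2-SVP in the gas phase came out 2.2 kcal/mol too low.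

B: Add the zero-point energy.

A: That brings a barrier that comes to 37.5 kcal/mol in electronic energy with zero-point energy above the reactant at its lowest located minimum at ωB97M-V/def2-TZVP//B3LYP-D3(BJ)/def2-SVP in the gas phase.

B: Enthalpy?

A: Here we have a barrier that comes to 36.7 kcal/mol in enthalpy above the reactant at its lowest located minimum at ωB97M-V/def2-TZVP//B3LYP-D3(BJ)/def2-SVP in the gas phase.

B: And free energy?

A: Next comes a barrier that comes to 38.5 kcal/mol in free energy (harmonic, 1 atm) above the reactant at its lowest located minimum at ωB97M-V/def2-TZVP//B3LYP-D3(BJ)/def2-SVP in the gas phase. With the other standard state, the step has a barrier that comes to 38.5 kcal/mol in free energy (harmonic, 1 M) above the reactant at its lowest located minimum at ωB97M-V/def2-TZVP//B3LYP-D3(BJ)/def2-SVP in the gas phase.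

B: What about the soft vibrations?

A: The treatment of low modes after Grimme places each vibration's entropy between that of a harmonic oscillator and that of a free rotor, closer to the rotor the softer the vibration, while zero-point energy and enthalpy stay harmonic. It yields a barrier that comes to 38.5 kcal/mol in free energy (low modes after Grimme, 1 atm) above the reactant at its lowest located minimum at ωB97M-V/def2-TZVP//B3LYP-D3(BJ)/def2-SVP in the gas phase. The last combination arrives at a barrier that comes to 38.5 kcal/mol in free energy (low modes after Grimme, 1 M) above the reactant at its lowest located minimum at ωB97M-V/def2-TZVP//B3LYP-D3(BJ)/def2-SVP in the gas phase.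

B: Same geometries, other levels?

A: The barrier in electronic energy above the reactant at its lowest located minimum in the gas phase, always with the saddle point and the minima on both sides as optimised at B3LYP-D3(BJ)/def2-SVP, comes to 37.0 kcal/mol at B3LYP-D3(BJ)/def2-SVP, 39.8 kcal/mol at M06-2X/6-311+G(d,p), 39.3 kcal/mol at ωB97X-D/6-311+G(d,p), 39.6 kcal/mol at ωB97X-D/def2-TZVP and 40.2 kcal/mol at ωB97M-V/def2-TZVP.

B: And each one against the level of the geometry?

A: With B3LYP-D3(BJ)/def2-SVP as the reference, M06-2X/6-311+G(d,p)//B3LYP-D3(BJ)/def2-SVP gives a barrier, counted from the reactant at its lowest located minimum, that is 2.8 kcal/mol higher, in electronic energy in the gas phase. Then, with B3LYP-D3(BJ)/def2-SVP as the reference, ωB97X-D/6-311+G(d,p)//B3LYP-D3(BJ)/def2-SVP gives a barrier, counted from the reactant at its lowest located minimum, that is 2.3 kcal/mol higher, in electronic energy in the gas phase. Finally, with B3LYP-D3(BJ)/def2-SVP as the reference, ωB97X-D/def2-TZVP//B3LYP-D3(BJ)/def2-SVP gives a barrier, counted from the reactant at its lowest located minimum, that is 2.6 kcal/mol higher, in electronic energy in the gas phase.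

B: What does a polar continuum do?

A: The barrier, counted from the reactant at its lowest located minimum, moves by 0.2 kcal/mol on the way from the gas phase into a conductor-like polarizable continuum model of acetonitrile, at B3LYP-D3(BJ)/def2-SVP, in electronic energy: the two values count as about the same. The barrier, counted from the reactant at its lowest located minimum, moves by 0.1 kcal/mol on the way from the gas phase into the SMD (solvation model based on density) continuum model of acetonitrile, at B3LYP-D3(BJ)/def2-SVP, in electronic energy: the two values count as about the same.

B: And the other solvent?

A: The barrier, counted from the reactant at its lowest located minimum, moves by 0.1 kcal/mol on the way from the gas phase into a conductor-like polarizable continuum model of toluene, at B3LYP-D3(BJ)/def2-SVP, in electronic energy: the two values count as about the same. The barrier, counted from the reactant at its lowest located minimum, moves by 0.2 kcal/mol on the way from the gas phase into the SMD (solvation model based on density) continuum model of toluene, at B3LYP-D3(BJ)/def2-SVP, in electronic energy: the two values count as about the same.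

B: Where does the step lead?

A: The step shows a reaction energy of 0.0 kcal/mol in electronic energy between the minima at the two ends of the path at ωB97M-V/def2-TZVP//B3LYP-D3(BJ)/def2-SVP in the gas phase. The path carries a reaction energy of 0.0 kcal/mol in electronic energy between the minima at the two ends of the path at B3LYP-D3(BJ)/def2-SVP in the gas phase. The calculation returns a reaction energy of 0.0 kcal/mol in electronic energy between the reactant and the product, each at its lowest located minimum at ωB97M-V/def2-TZVP//B3LYP-D3(BJ)/def2-SVP in the gas phase. The blind forecast of 0.0 kcal/mol for the reaction energy in electronic energy between the reactant and the product, each at its lowest located minimum at ωB97M-V/def2-TZVP//B3LYP-D3(BJ)/def2-SVP in the gas phase came out exactly right, which counts as a hit.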